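I read the step off the drawing: `C[C:1]1(C)[CH:9]=[CH:5][CH:8]=[C:7](c2ccc(Cl)cc2)[S:4]1>>C[C:1](C)=[CH:9]/[CH:5]=[CH:8]\[C:7](c1ccc(Cl)cc1)=[S:4]`.

S4-C1 has to break. I find no new bond between atoms that were apart. C9-C5 drops to a single bond. C8-C7 drops to a single bond. S4-C7 rises to a double bond. C1-C9 rises to a double bond. C5-C8 rises to a double bond. I check the left side once again. The ring has six atoms: S4, C1, C9, C5, C8 and C7. C1 carries two methyl groups. C7 carries a chlorophenyl group. On the right the ring is open, and a chain runs from C1 through to S4.

As drawn, from left to right, this step is a six-electron ring opening of a 2H-thiopyran, in which the bond from sulfur to the saturated ring carbon breaks, to an open-chain thiocarbonyl compound with a cis middle double bond.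

Now I need the numbers. The saddle point and the minima on both sides were optimised at B3LYP-D3(BJ)/def2-SVP, in gas phase. Every other level here is a single point on those geometries. So I have three questions. How high is this saddle point? How far does its number differ from level to level? Where does the open chain stand against the ring?

I fix the convention now: barriers are counted from the reactant at its lowest located minimum; unless something else is named they are given in electronic energy, in the gas phase, at B3LYP-D3(BJ)/def2-SVP.

I start with the shifts, one level at a time. I take M06-2X/6-31G(d) to begin with. In electronic energy in the gas phase, the change from B3LYP-D3(BJ)/def2-SVP to M06-2X/6-31G(d)//B3LYP-D3(BJ)/def2-SVP raises the barrier, counted from the reactant at its lowest located minimum, by 5.9 kcal/mol.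

I go on to ωB97X-D/def2-SVP. In electronic energy in the gas phase, the change from B3LYP-D3(BJ)/def2-SVP to ωB97X-D/def2-SVP//B3LYP-D3(BJ)/def2-SVP raises the barrier, counted from the reactant at its lowest located minimum, by 5.9 kcal/mol.

Now I write down the heights themselves, starting from the geometry's own level. The calculation gives a 24.6 kcal/mol barrier in electronic energy above the reactant at its lowest located minimum at B3LYP-D3(BJ)/def2-SVP in the gas phase. Next on my page stands a 30.5 kcal/mol barrier in electronic energy above the reactant at its lowest located minimum at M06-2X/6-31G(d)//B3LYP-D3(BJ)/def2-SVP in the gas phase. Then I note a 30.5 kcal/mol barrier in electronic energy above the reactant at its lowest located minimum at ωB97X-D/def2-SVP//B3LYP-D3(BJ)/def2-SVP in the gas phase.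

That leaves the two ends of the path, the ring and the open chain, each relaxed on its own. I take the levels in the same order. The first entry is a reaction energy in electronic energy between the separate, relaxed molecules of the two sides at B3LYP-D3(BJ)/def2-SVP in the gas phase that comes to 13.6 kcal/mol. The second entry is a reaction energy in electronic energy between the separate, relaxed molecules of the two sides at M06-2X/6-31G(d)//B3LYP-D3(BJ)/def2-SVP in the gas phase that comes to 17.1 kcal/mol. I close the page with a reaction energy in electronic energy between the separate, relaxed molecules of the two sides at ωB97X-D/def2-SVP//B3LYP-D3(BJ)/def2-SVP in the gas phase that comes to 17.1 kcal/mol.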